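`O=[C:7]([CH:9]=[N+:3]=[N-:4])[CH2:1]C(F)F`

Study notes, for later me. Begin at the carbonyl: C7 carries the oxygen and has two carbon neighbours, C9 and C1. C9 carries one hydrogen and the nitrogen pair N3 and N4, drawn with a formal plus on N3 and a formal minus on N4. C1 is a methylene carbon with two hydrogens, and its remaining neighbour is the carbon of a difluoromethyl group. None of that group's own bonds changes in the drawing. The labelled reactant is `O=[C:7]([CH:9]=[N+:3]=[N-:4])[CH2:1]C(F)F`, and the whole step is `O=[C:7]([CH:9]=[N+:3]=[N-:4])[CH2:1]C(F)F>>[N:4]#[N:3].O=[C:7]=[CH:9][CH2:1]C(F)F`.

The step drawn here, read from left to right, is a Wolff rearrangement.

Now compare the two sides of the arrow. On the left C1 is bonded to C7; on the right it is bonded to C9. C1-C9 forms and C1-C7 breaks, and the difluoromethyl group stays on C1. C9-N3 breaks as well, and the nitrogen pair leaves as `[N:4]#[N:3]`. N3-N4 is drawn double on the left and triple on the right. C7-C9 is drawn single on the left and double on the right, and C7 keeps its oxygen, which gives `O=C=CCC(F)F` as the second product. That makes two bonds that break, one that forms and two that change their order, all in this one step.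

Open questions, then. Where on the path does the transition state lie? How high is the climb to it? Do the bonds change together or one after the other? The drawing alone settles none of these.

Before any numbers: energies are given in electronic energy at B3LYP-D3(BJ)/def2-SVP in the gas phase, unless something else is named, and a barrier is counted from the minimum at the reactant end of the path. Also, bond orders are Wiberg bond orders in the IAO basis and charges are IAO charges.

Walk the path from the reactant end, beginning with the location of the saddle point. The transition state comes at 43% of the stretch of the path in which the bonds change, and judged by how far the bond changes have come, the transition state is central. At that spot the atoms to look at are C1, with its old partner C7 and its new partner C9, and then C9 with N3. At 43% of the stretch of the path in which the bonds change the electronic energy at B3LYP-D3(BJ)/def2-SVP in the gas phase is 44.6 kcal/mol above the minimum at the reactant end of the path, with C1-C9 at 2.19 Å (bond order 0.19), C1-C7 at 1.60 Å (0.78), C9-N3 at 2.25 Å (0.18). The climb to this point comes out as a barrier of 44.6 kcal/mol in electronic energy above the minimum at the reactant end of the path at B3LYP-D3(BJ)/def2-SVP in the gas phase. Right beside it stands a barrier of 34.1 kcal/mol in electronic energy above the minimum at the reactant end of the path at ωB97M-V/def2-TZVP//B3LYP-D3(BJ)/def2-SVP in the gas phase.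

Do the bonds change together or one after the other, then? Along the path C9-N3 changes before C1-C9, and along the path C1-C7 lags behind C9-N3. Bond by bond, C9-N3 reaches half of its change at 18% of the stretch of the path in which the bonds change, C1-C7 reaches half of its change at 63% of that stretch, and C1-C9 reaches half of its change at 65% of that stretch. And the number of stages? The path has a single stage.

Then move along the path and look at the same atoms again: C1 between C7 and C9, and the gap from C9 to N3. At 99% of the stretch of the path in which the bonds change the electronic energy at B3LYP-D3(BJ)/def2-SVP in the gas phase is 2.8 kcal/mol below the minimum at the reactant end of the path, with C1-C9 at 1.57 Å (bond order 0.91), C1-C7 at 2.13 Å (0.09), C9-N3 at 2.93 Å (0.00). At 99% of that stretch the path is not yet at its end: the energy there lies 21.7 kcal/mol above the minimum at the product end of the path. The step comes out with a reaction energy of -24.5 kcal/mol in electronic energy between the minima at the two ends of the path at B3LYP-D3(BJ)/def2-SVP in the gas phase. For steps of this kind the more reliable ωB97M-V/def2-TZVP puts the reaction energy about 10 kcal/mol lower than B3LYP-D3(BJ)/def2-SVP does, which would make it about -34 kcal/mol for this step.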